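I start with what is drawn. The diene is `C[C:6]([CH:3]=[CH2:4])=[CH2:7]`. A methyl group sits on C6. C7 is a methylene end next to it. C3 carries a hydrogen and links C6 to the other methylene end, C4. The partner is `COC(=O)C[CH:2]=[O:1]`. C2 is the aldehyde carbon, double-bonded to O1. It carries a hydrogen and a methylene group, and that methylene group carries the ester group.

What must happen? C2 and O1 have to reach the two diene ends. I see two ways to do that. One way is this: `C[C:6]([CH:3]=[CH2:4])=[CH2:7].COC(=O)C[CH:2]=[O:1]>>COC(=O)C[C@@H:2]1[CH2:7][C:6](C)=[CH:3][CH2:4][O:1]1`. C7-C2 forms and C4-O1 forms. I call that meta. The other way swaps the ends: `C[C:6]([CH:3]=[CH2:4])=[CH2:7].COC(=O)C[CH:2]=[O:1]>>COC(=O)C[C@@H:2]1[CH2:4][CH:3]=[C:6](C)[CH2:7][O:1]1`. C4-C2 forms and C7-O1 forms. I call that para. Either way the product holds a ring of six atoms with O1 in it. In both, C6-C3 rises to a double bond. C7-C6 drops to a single bond, C3-C4 drops to a single bond, and C2-O1 drops to a single bond.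

Each way comes in two shapes, endo and exo. That makes four paths from one pair of molecules: endo meta, exo para, exo meta and endo para.

How do the four barriers sort? I begin with what a forecaster made of the structures alone. The forecaster reasoned that C2 would be the electrophilic end and would want the more nucleophilic diene terminus. It thought that the methyl on C6 would raise electron density at C7 and stabilise positive character building on C6. It reasoned that the para paths would leave the methyl remote from the cationic centre and would ask the weakly nucleophilic oxygen to bond to C7. The forecaster expected that both meta transition states would lie clearly below both para transition states. It reasoned that folding the ester group over the diene would give extra contact in the endo arrangement. The forecaster expected that endo would lie slightly below exo in each pair. That gap should be much smaller than the gap between meta and para.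

Unless something else is named, an energy here is an electronic energy at ωB97M-V/def2-TZVP on geometries from B3LYP-D3(BJ)/def2-SVP in the gas phase and a barrier is counted from the separated molecules. For the four barriers: the blind forecast that the barriers would rise in the order the endo meta path, the exo meta path, the endo para path and the exo para path holds as far as the calculation tells them apart: in rising order of the barrier in electronic energy above the separated molecules at ωB97M-V/def2-TZVP//B3LYP-D3(BJ)/def2-SVP in the gas phase: the endo meta path, 22.6 kcal/mol, and the exo meta path, 23.3 kcal/mol, about the same; the endo para path, 24.7 kcal/mol, and the exo para path, 25.5 kcal/mol, about the same.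

Now I walk each path to its saddle point. At each one the reacting atoms form a ring of six atoms. The bond orders are of Wiberg's kind, in the IAO basis, at B3LYP-D3(BJ)/def2-SVP.

I take the endo meta path. Its saddle point has lengths of 2.04 Å for C7-C2 and 2.08 Å for C4-O1 at the transition state of the endo meta path. There, on average the two forming bonds stand at 41% of their change in bond order. I note a synchronicity of 0.81 at the transition state of the endo meta path. At the transition state of the endo meta path, C7-C2 is further along than C4-O1.

Next, exo para. The optimised structure has lengths of 2.05 Å for C4-C2 and 2.07 Å for C7-O1 at the transition state of the exo para path. On average the two forming bonds stand at 41% of their change in bond order. I write down a synchronicity of 0.85 at the transition state of the exo para path.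

Back to the bonds C7-C2 and C4-O1, now in the exo shape. This saddle point has lengths of 2.02 Å for C7-C2 and 2.11 Å for C4-O1 at the transition state of the exo meta path. On average the two forming bonds stand at 40% of their change in bond order. I note a synchronicity of 0.79 at the transition state of the exo meta path. At the transition state of the exo meta path, C4-O1 is less advanced than C7-C2.

Then endo para. Its saddle point has lengths of 2.03 Å for C4-C2 and 2.06 Å for C7-O1 at the transition state of the endo para path. On average the two forming bonds stand at 42% of their change in bond order. I write down a synchronicity of 0.85 at the transition state of the endo para path.

Now the barriers side by side. I set the two meta paths beside each other. The barrier in electronic energy above the separated molecules at ωB97M-V/def2-TZVP//B3LYP-D3(BJ)/def2-SVP in the gas phase of the endo meta path and that of the exo meta path lie 0.7 kcal/mol apart, which counts as about the same. The verdict on this pair: the endo meta path and the exo meta path lie too close to name a winner.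

Now meta against para, with endo meta as the reference. The barrier in electronic energy above the separated molecules at ωB97M-V/def2-TZVP//B3LYP-D3(BJ)/def2-SVP in the gas phase of the endo para path lies 2.1 kcal/mol above that of the endo meta path. The exo para path comes next. The barrier in electronic energy above the separated molecules at ωB97M-V/def2-TZVP//B3LYP-D3(BJ)/def2-SVP in the gas phase of the endo meta path lies 2.9 kcal/mol below that of the exo para path. The four barriers span a range of 2.9 kcal/mol between the lowest and the highest value of the barrier in electronic energy above the separated molecules at ωB97M-V/def2-TZVP//B3LYP-D3(BJ)/def2-SVP in the gas phase in the series.

Where do the saddle points sit on their paths? The transition state is central in all four paths.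

Last, the reaction energies. In rising order of the reaction energy in electronic energy between the separate, relaxed molecules of the two sides at ωB97M-V/def2-TZVP//B3LYP-D3(BJ)/def2-SVP in the gas phase: the endo para path, -29.0 kcal/mol, and the exo para path, -29.0 kcal/mol, and the endo meta path, -28.3 kcal/mol, and the exo meta path, -28.3 kcal/mol, about the same.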